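Before trusting any energy, look at what is drawn. The reaction of the 2-chlorophenyl member is `Clc1ccccc1[C:4]#[N+:3][O-:2].[CH:9]#[CH:6]>>Clc1ccccc1-[c:4]1[n:3][o:2][cH:6][cH:9]1`. C4 carries the aryl ring, N3 stands between C4 and O2, N3 bears the positive formal charge and O2 the negative one. In the other partner, `[CH:9]#[CH:6]`, C9 and C6 each carry one hydrogen and are joined to each other. Which new connections have to appear? Two bonds form, C4-C9 and O2-C6, in all four members, and the reacting atoms form a ring of five atoms at the transition state.

What differs, then? The acetylene partner stays the same, and so do the reacting atoms. The variation lies in one halogen on the aryl ring attached to C4. In `[O-:2][N+:3]#[C:4]c1ccccc1Cl` a chlorine sits one ring bond from the carbon that carries C4. In `[O-][N+]#Cc1ccc(F)cc1` a fluorine sits three ring bonds from that carbon. In `[O-][N+]#Cc1cccc(Cl)c1` a chlorine sits two ring bonds from it, and in `[O-][N+]#Cc1cccc(F)c1` a fluorine occupies the same place. As drawn, the members therefore fall into three groups: the chlorine next door, the pair at the two-bond place, and the fluorine at the three-bond place. No halogen is bonded to a reacting atom.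

What could so distant a change do to a barrier? From the structures the forecaster reasoned that the key interaction would run between the empty orbital of the nitrile oxide and the filled orbital of acetylene. It reasoned that a halogen pulling density away from C4 would lower that empty orbital and should lower the barrier. The forecaster expected that the pair at the two-bond place would act by induction alone and would sit lowest. It judged that chlorine would accept developing charge a little better than fluorine, and that the 3-chlorophenyl member would therefore stand just below the 3-fluorophenyl member. The forecaster thought that the fluorine of the 4-fluorophenyl member would give density back toward the carbon bearing C4. That return should partly cancel its pull and should leave this member the least activated. The forecaster expected that the chlorine of the 2-chlorophenyl member would pull strongly. It also expected that the hydrogen on C9 would approach that chlorine and that the aryl ring would lose coplanarity with the forming ring. The forecaster concluded that this member would give up part of its advantage and would land between the pair and the 4-fluorophenyl member.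

What has to be known now is how high each barrier stands, and on what scale. Unless something else is named, an energy here is an electronic energy at ωB97M-V/def2-TZVP on geometries from B3LYP-D3(BJ)/def2-SVP in the gas phase and a barrier is counted from the separated molecules. The blind forecast that the barriers would rise in the order the 3-chlorophenyl member, the 3-fluorophenyl member, the 2-chlorophenyl member and the 4-fluorophenyl member stays open: the calculation does not settle it: in rising order of the barrier in electronic energy above the separated molecules at ωB97M-V/def2-TZVP//B3LYP-D3(BJ)/def2-SVP in the gas phase: the 3-chlorophenyl member, 14.3 kcal/mol, and the 3-fluorophenyl member, 14.3 kcal/mol, and the 4-fluorophenyl member, 14.4 kcal/mol, and the 2-chlorophenyl member, 14.8 kcal/mol, about the same. For the width of the series, the calculation has a range of 0.5 kcal/mol between the lowest and the highest value of the barrier in electronic energy above the separated molecules at ωB97M-V/def2-TZVP//B3LYP-D3(BJ)/def2-SVP in the gas phase in the series.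

Does anything else differ from member to member? The balance of the whole reaction is the next thing to check. The chlorine next door comes with a reaction energy for the 2-chlorophenyl member of -84.4 kcal/mol in electronic energy between the separate, relaxed molecules of the two sides at ωB97M-V/def2-TZVP//B3LYP-D3(BJ)/def2-SVP in the gas phase. The fluorine at the three-bond place comes with a reaction energy for the 4-fluorophenyl member of -85.4 kcal/mol in electronic energy between the separate, relaxed molecules of the two sides at ωB97M-V/def2-TZVP//B3LYP-D3(BJ)/def2-SVP in the gas phase. From the pair, the chlorine brings a reaction energy for the 3-chlorophenyl member of -85.9 kcal/mol in electronic energy between the separate, relaxed molecules of the two sides at ωB97M-V/def2-TZVP//B3LYP-D3(BJ)/def2-SVP in the gas phase. Its fluorine partner brings a reaction energy for the 3-fluorophenyl member of -85.7 kcal/mol in electronic energy between the separate, relaxed molecules of the two sides at ωB97M-V/def2-TZVP//B3LYP-D3(BJ)/def2-SVP in the gas phase.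

That leaves the saddle point itself, and a sceptic should ask what its bonds look like before reading anything into it. Bond orders are Wiberg bond orders in the IAO basis, at B3LYP-D3(BJ)/def2-SVP. Where on the path does the saddle point stand? The transition state is early in all four members. How far has each new bond come there? C4-C9 has made 23% of its change in bond order at the transition state of the 2-chlorophenyl member, while O2-C6 has made 17% of its change in bond order. Turning to the fluorine at the three-bond place, C4-C9 has made 22% of its change in bond order at the transition state of the 4-fluorophenyl member, and O2-C6 has made 17% of its change in bond order. In the pair, C4-C9 has made 22% of its change in bond order at the transition state of the 3-chlorophenyl member, and O2-C6 has made 16% of its change in bond order. The remaining member has its own two values: C4-C9 has made 22% of its change in bond order at the transition state of the 3-fluorophenyl member, and O2-C6 has made 16% of its change in bond order.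

One measure is still missing: how evenly do the two forming bonds change? The calculation reports a synchronicity of 0.86 at the transition state of the 2-chlorophenyl member and a synchronicity of 0.86 at the transition state of the 4-fluorophenyl member. For the pair it reports a synchronicity of 0.86 at the transition state of the 3-chlorophenyl member and a synchronicity of 0.86 at the transition state of the 3-fluorophenyl member.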